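In `C/[CH:3]=[CH:4]/[CH2:9][O:1]/[CH:2]=[CH:6]/C(F)(F)F` the ether oxygen O1 links two unsaturated arms. On one side O1 is bonded to the methylene carbon C9, which is followed by C4 and C3; C3 carries a methyl group. On the other side O1 is bonded to C2, and C2 is joined to C6, which carries the trifluoromethyl group. The product `C[C@H:3]([CH:4]=[CH2:9])[C@H:6](C(F)(F)F)[CH:2]=[O:1]` is an aldehyde in which C3 and C6 are bonded to each other and have become two stereocentres. Reading reactant against product, C6-C3 forms and O1-C9 breaks. C2-O1 rises to a double bond, and so does C9-C4. C6-C2 drops to a single bond, and C4-C3 drops to a single bond as well. The reacting atoms O1, C2, C6, C3, C4 and C9 close a ring of six atoms at the transition state, and its shape is a chair.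

What would one expect from these structures alone? The forecaster reasoned that the trifluoromethyl group pulls electron density out of the vinyl ether double bond, so that C6 should be less nucleophilic toward C3. It reasoned that the methyl group on C3 should help only slightly as a donor, and it expected the barrier to lie above that of the unsubstituted ether. On the sequence, although the breaking of the carbon-oxygen bond usually leads in rearrangements of this kind, the forecaster mistakenly assumed that the new carbon-carbon bond is generally the more developed one. It thought that electron withdrawal at C6 should push the same way, so that C6-C3 would change ahead of O1-C9. The forecaster judged that the transition state should lie midway, since the strong carbonyl bond would be only partly made there. It expected a single smooth passage with one transition state and no intermediate.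

Two conventions come before the numbers: barriers are counted from the minimum at the reactant end of the path; unless something else is named they are given in electronic energy, in the gas phase, at B3LYP-D3(BJ)/def2-SVP, and bond orders are Wiberg bond orders in the IAO basis.

The path is followed from the reactant end, and the things to look at are the distance between the two carbon termini and the ether bond at the methylene carbon. In the calculation, at 3% of the stretch of the path in which the bonds change the electronic energy at B3LYP-D3(BJ)/def2-SVP in the gas phase is 13.7 kcal/mol above the minimum at the reactant end of the path, with C6-C3 at 2.71 Å (bond order 0.04), O1-C9 at 1.50 Å (0.85).

Next comes the top of the profile. The saddle point stands for a 26.5 kcal/mol barrier in electronic energy above the minimum at the reactant end of the path at B3LYP-D3(BJ)/def2-SVP in the gas phase. Single-point energies on the same geometries yield a 32.9 kcal/mol barrier in electronic energy above the minimum at the reactant end of the path at ωB97M-V/def2-TZVP//B3LYP-D3(BJ)/def2-SVP in the gas phase. Regarding the height, the blind forecast of 32.0 kcal/mol for the barrier in electronic energy above the minimum at the reactant end of the path at B3LYP-D3(BJ)/def2-SVP in the gas phase lies 5.5 kcal/mol over the calculated value.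

Where along the bond changes does this top lie? The blind forecast that the transition state would be central holds: judged by how far the bond changes have come, the transition state is central.

Beyond the saddle point the same two contacts are worth a second look, on the side of the aldehyde. There, at 74% of the stretch of the path in which the bonds change the electronic energy at B3LYP-D3(BJ)/def2-SVP in the gas phase is 16.9 kcal/mol above the minimum at the reactant end of the path, with C6-C3 at 2.03 Å (bond order 0.67), O1-C9 at 2.34 Å (0.09).

Do the two bonds change in turn? Turning to the sequence: the blind forecast that C6-C3 would change before O1-C9 along the path does not hold: along the path O1-C9 changes before C6-C3.

What remains is the form of the profile as a whole. The forecast that the path would run in one stage holds: the path runs in one stage.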